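Which bonds have to be made and broken in `CC(=O)[C:8]#[N+:7][S-:2].C[CH:5]=[O:1]>>CC(=O)[C:8]1=[N:7][S:2][C@@H:5](C)[O:1]1`? C8-O1 forms, and S2-C5 forms. C8-N7 drops from a triple bond to a double bond, and O1-C5 drops to a single bond. Nothing breaks outright: two new bonds appear, and two existing bonds keep their atoms joined at a reduced order.

The step drawn here, read from left to right, is a 1,3-dipolar cycloaddition of a nitrile sulfide to a carbonyl group.

What are the two partners? The first, `CC(=O)[C:8]#[N+:7][S-:2]`, holds the three-atom chain C8, N7 and S2. As drawn, N7 carries a formal positive charge and S2 a formal negative charge, and C8 is joined to N7 by a triple bond. The second, `C[CH:5]=[O:1]`, is acetaldehyde, and its carbonyl group is the double bond between C5 and O1.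

What sits on the reacting atoms? C8 bears an acetyl group, so a ketone carbonyl stands directly next to the carbon end of the chain. N7 has no substituent: its only neighbours are C8 and S2. S2 is the terminal atom of the chain and bears nothing beyond N7. C5 bears a methyl group and a hydrogen atom. O1 is bonded to C5 alone.

Which end meets which? The carbon end of the chain, C8, takes the oxygen of the aldehyde, O1. The sulfur end, S2, takes the carbon of the aldehyde, C5. The carbonyl group of the acetyl substituent takes no part in the change of bonds, and it stands the same on both sides of the arrow.

What comes out? The product is `CC(=O)[C:8]1=[N:7][S:2][C@@H:5](C)[O:1]1`, a neutral ring of five members. Going round it, O1 is joined to C8, C8 to N7, N7 to S2, S2 to C5, and C5 back to O1. The double bond between C8 and N7 lies inside the ring, and the acetyl group stays on C8. C5 now has four different neighbours, namely O1, S2, the methyl group and a hydrogen atom, and the drawing gives it one defined configuration. The formal charges of the first partner are gone.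

How high is the step, and how far along the path from the complex to this ring do the two new bonds stand at the saddle point?

Energies are electronic, at B3LYP-D3(BJ)/def2-SVP in the gas phase, counted from the complex of the two partners; how far a bond has come means the share made of its change in Wiberg bond order between the path's two ends. The step has a barrier of 10.5 kcal/mol and a reaction energy of -23.4 kcal/mol. The saddle point has C8-O1 at 1.95 Å (bond order 0.32) and S2-C5 at 2.57 Å (bond order 0.35).

34%: so far, on the mean, the two forming bonds have come at the saddle point; over 56 steps of the class, computed alike, the median is 32%, and the middle eight tenths run from 29% to 34%: this step lies at the upper edge of that span, within a point of its end. Of these steps the half with a reaction energy of -23.5 kcal/mol or under has its saddle points at a median of 31%, the other half at 32%: within a point of each other: in this class the two halves do not part; this step is of the less downhill half. Its class beside two others computed alike, in the order of their median reaction energies; each gives that median and the median of how far the bonds have come at the saddle points: a 1,3-dipolar cycloaddition of an azomethine ylide to an alkyne, 126 steps: -67.5 kcal/mol, 21%; this step's class, 56 steps: -23.5 kcal/mol, 32%; a loss of dinitrogen from a diazirine to a carbene, 54 steps: +2.2 kcal/mol, 37%. Within 3 points of the median of this step's class: there lie eight of ten or more of its steps, and so much a next step of the class has to allow for. On the same geometries the more reliable ωB97M-V/def2-TZVP puts this step's reaction energy about 9 kcal/mol lower than B3LYP-D3(BJ)/def2-SVP does, which would make it about -32 kcal/mol. At ωB97M-V/def2-TZVP the median reaction energy for this step's class would be about -36 kcal/mol in place of -23.5 kcal/mol. At ωB97M-V/def2-TZVP the median reaction energy for the loss of dinitrogen from a diazirine to a carbene would be about -3 kcal/mol in place of +2.2 kcal/mol, so over half of the steps counted for it are downhill, not uphill.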